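Two bonds have to be made and two broken in `c1cc(-[c:7]2nc[cH:3][n:6][n:8]2)ccn1.c1coc([C:2]#[CH:5])n1>>c1cc(-[c:7]2nc[cH:3][c:2](-c3ncco3)[cH:5]2)ccn1.[N:6]#[N:8]`: C7-C5 and C3-C2 form, C7-N8 and N6-C3 break. Read the labels with me. In the ring of `c1cc(-[c:7]2nc[cH:3][n:6][n:8]2)ccn1`, C7 carries the pyridyl group and is bonded to N8, while C3 bears a hydrogen and is bonded to N6. In `[CH:5]#[C:2]c1ncco1`, C2 carries the oxazole ring and C5 bears the hydrogen. You can see what becomes of the remaining atoms: N6 and N8 leave as `N#N`, and C2 and C5 end up as neighbours in the new ring of `c1cc(-c2cc(-c3ncco3)ccn2)ccn1`. The step drawn here, read from left to right, is a Diels-Alder reaction of a triazine or pyridazine with an alkyne in which dinitrogen leaves in the same kinetic step. From the saddle point the path followed at this level leads down to the aromatic ring and dinitrogen and passes the bicyclic adduct's geometry without stopping at a minimum.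

You now have three questions to put to this saddle point. How high is it? From where do you count? What happens on the same structures with another method?

Start with the height. For the energies ahead, the level here is ωB97M-V/def2-TZVP//B3LYP-D3(BJ)/def2-SVP in the gas phase and the kind of energy electronic energy, save where another is named; a barrier is measured from the separated molecules. The step faces a barrier above the separated molecules, in electronic energy at ωB97M-V/def2-TZVP//B3LYP-D3(BJ)/def2-SVP in the gas phase that comes to 20.3 kcal/mol.

Is that the only place to count from? You also have the complex that the two partners form. The same saddle point carries a barrier above the complex of the two partners, in electronic energy at ωB97M-V/def2-TZVP//B3LYP-D3(BJ)/def2-SVP in the gas phase that comes to 26.7 kcal/mol. And how far apart do the two starting points lie at the level of the geometries? Counted from the complex of the two partners the barrier in electronic energy at B3LYP-D3(BJ)/def2-SVP in the gas phase is 8.0 kcal/mol higher than counted from the separated molecules. One caution: in a basis of this size each partner borrows the other's basis functions once the two are close, which lowers the complex and the transition state by a few kcal/mol against the separated molecules (basis-set superposition).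

Now keep every structure as it stands and change the method. What does each one give? With the saddle point and the minima on both sides kept as optimised at B3LYP-D3(BJ)/def2-SVP, the barrier in electronic energy above the separated molecules in the gas phase comes to 17.2 kcal/mol at B3LYP-D3(BJ)/def2-SVP, 17.9 kcal/mol at M06-2X/6-31G(d), 21.1 kcal/mol at M06-2X/def2-TZVP, 13.7 kcal/mol at PBE0-D3(BJ)/def2-SVP and 20.3 kcal/mol at ωB97M-V/def2-TZVP. Take the comparisons with the first of these one at a time. To begin with, from B3LYP-D3(BJ)/def2-SVP to M06-2X/6-31G(d)//B3LYP-D3(BJ)/def2-SVP the barrier, counted from the separated molecules, moves by 0.7 kcal/mol, which counts as about the same; both barriers are in electronic energy in the gas phase. Next, from B3LYP-D3(BJ)/def2-SVP to M06-2X/def2-TZVP//B3LYP-D3(BJ)/def2-SVP the barrier, counted from the separated molecules, rises by 3.9 kcal/mol; both barriers are in electronic energy in the gas phase. Third, from B3LYP-D3(BJ)/def2-SVP to PBE0-D3(BJ)/def2-SVP//B3LYP-D3(BJ)/def2-SVP the barrier, counted from the separated molecules, falls by 3.5 kcal/mol; both barriers are in electronic energy in the gas phase.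

And where does the step lead? The path has a reaction energy of -101.1 kcal/mol between the minima at the two ends of the path, in electronic energy at ωB97M-V/def2-TZVP//B3LYP-D3(BJ)/def2-SVP in the gas phase. It also has a reaction energy of -97.8 kcal/mol between the minima at the two ends of the path, in electronic energy at B3LYP-D3(BJ)/def2-SVP in the gas phase.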